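The atoms at which the bonds change close, at the saddle point, a ring of four reacting atoms. To see where it comes from, take the reactant `C[C:8]1=[N:7][CH:5]2[N:4]=[CH:9][C:3]12O`. As drawn, it is a bicycle of two four-membered rings that share the bond C3-C5: one ring runs through C3, C8, N7 and C5, the other through C3, C9, N4 and C5. C3 carries the hydroxyl group, C8 the methyl group. In the product `C[c:8]1[n:7][cH:5][n:4][cH:9][c:3]1O` the shared bond is gone, and the six labelled atoms make up a single six-membered ring. The one bond that has to go is therefore C3-C5, which breaks. No bond forms in this step; the remaining changes are shifts of bond order among the ring bonds that stay in place.

The saddle point and the minima on both sides of it were optimised at B3LYP-D3(BJ)/def2-SVP, and every other level enters as a single point on those structures. Two questions are then open. How high is the barrier to opening the shared bond at the level of the geometries? And how does the number move when these same structures are evaluated at the other levels?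

A word on convention belongs before any energy: what follows is electronic energy at B3LYP-D3(BJ)/def2-SVP in the gas phase wherever nothing else is named, with each barrier counted from the minimum at the reactant end of the path.

For the opening of the bicycle, keeping the structures of the saddle point and of the minima on both sides as B3LYP-D3(BJ)/def2-SVP gave them, the barrier in electronic energy above the minimum at the reactant end of the path in the gas phase is 11.6 kcal/mol at B3LYP-D3(BJ)/def2-SVP, 11.6 kcal/mol at B3LYP/def2-SVP and 14.5 kcal/mol at ωB97M-V/def2-TZVP.

The reaction energies are a separate matter. The level of the geometries yields a reaction energy in electronic energy between the minima at the two ends of the path at B3LYP-D3(BJ)/def2-SVP in the gas phase that comes to -81.0 kcal/mol. Next stands a reaction energy in electronic energy between the minima at the two ends of the path at B3LYP/def2-SVP//B3LYP-D3(BJ)/def2-SVP in the gas phase that comes to -79.9 kcal/mol. The third level returns a reaction energy in electronic energy between the minima at the two ends of the path at ωB97M-V/def2-TZVP//B3LYP-D3(BJ)/def2-SVP in the gas phase that comes to -70.4 kcal/mol.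

There remain the shifts of the barrier against the geometry's own level, taken in the same order. As for the dispersion term, at B3LYP-D3(BJ)/def2-SVP, in electronic energy, the D3(BJ) dispersion term moves the barrier, counted from the minimum at the reactant end of the path, by 0.0 kcal/mol, which counts as about the same. For the last level of the series, going from B3LYP-D3(BJ)/def2-SVP to ωB97M-V/def2-TZVP//B3LYP-D3(BJ)/def2-SVP, in electronic energy in the gas phase, raises the barrier, counted from the minimum at the reactant end of the path, by 2.9 kcal/mol.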